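The bonds to be made and broken are the place to start, and we read them from the step itself: `N#C[C:8]([CH:5]=[CH2:2])=[CH2:9].C[C:3](C1CC1)=[S:1]>>C[C@:3]1(C2CC2)[CH2:2][CH:5]=[C:8](C#N)[CH2:9][S:1]1`. Two bonds form, C2-C3 and C9-S1. C3-S1 drops to a single bond, as do C2-C5 and C8-C9, while C5-C8 rises to a double bond. C3 carries the methyl and cyclopropyl groups, and C8 carries the cyano group. In the product, C3, C2, C5, C8, C9 and S1 make up a ring of six atoms.

The step drawn here, read from left to right, is a hetero-Diels-Alder reaction of a diene with a thiocarbonyl compound.

At the saddle point the reacting atoms form a ring of six atoms, and the arrangement is exo. We take the saddle point and the minima on both sides as optimised at B3LYP-D3(BJ)/def2-SVP; every other level here is a single point on those structures. How high does this saddle point stand above the two molecules? And how far does that number differ from level to level when the structures stay as they are?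

The level is B3LYP-D3(BJ)/def2-SVP in the gas phase, the energies are given in electronic energy and a barrier is counted from the separated molecules, unless something else is named.

Let us begin with the level that differs from the geometry's own in its basis set alone. With B3LYP-D3(BJ)/def2-SVP as the reference, B3LYP-D3(BJ)/def2-TZVP//B3LYP-D3(BJ)/def2-SVP gives a barrier, counted from the separated molecules, that is 3.2 kcal/mol higher, in electronic energy in the gas phase.

Next come two levels that share a functional of their own and differ from each other in basis set. We take the Pople basis set on the board. With B3LYP-D3(BJ)/def2-SVP as the reference, M06-2X/6-311+G(d,p)//B3LYP-D3(BJ)/def2-SVP gives a barrier, counted from the separated molecules, that is 4.4 kcal/mol higher, in electronic energy in the gas phase. Now its partner. With B3LYP-D3(BJ)/def2-SVP as the reference, M06-2X/def2-TZVP//B3LYP-D3(BJ)/def2-SVP gives a barrier, counted from the separated molecules, that is 5.8 kcal/mol higher, in electronic energy in the gas phase.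

Two levels remain, each with its own functional and basis set. We write down the triple-zeta one. With B3LYP-D3(BJ)/def2-SVP as the reference, ωB97M-V/def2-TZVP//B3LYP-D3(BJ)/def2-SVP gives a barrier, counted from the separated molecules, that is 6.7 kcal/mol higher, in electronic energy in the gas phase. The last one shares its basis set with the geometry's own level. With B3LYP-D3(BJ)/def2-SVP as the reference, ωB97X-D/def2-SVP//B3LYP-D3(BJ)/def2-SVP gives a barrier, counted from the separated molecules, that is 5.0 kcal/mol higher, in electronic energy in the gas phase.

With the shifts in front of us, how high is the saddle point itself? Keeping the structures of the saddle point and of the minima on both sides as B3LYP-D3(BJ)/def2-SVP gave them, the barrier in electronic energy above the separated molecules in the gas phase is 8.1 kcal/mol at B3LYP-D3(BJ)/def2-SVP, 11.3 kcal/mol at B3LYP-D3(BJ)/def2-TZVP, 12.5 kcal/mol at M06-2X/6-311+G(d,p), 13.9 kcal/mol at M06-2X/def2-TZVP, 14.8 kcal/mol at ωB97M-V/def2-TZVP and 13.1 kcal/mol at ωB97X-D/def2-SVP.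

Now the energy of the whole step, from the two molecules to the ring, in the same order of levels. We start with a reaction energy of -34.5 kcal/mol between the separate, relaxed molecules of the two sides, in electronic energy at B3LYP-D3(BJ)/def2-SVP in the gas phase and a reaction energy of -29.3 kcal/mol between the separate, relaxed molecules of the two sides, in electronic energy at B3LYP-D3(BJ)/def2-TZVP//B3LYP-D3(BJ)/def2-SVP in the gas phase. The next pair on the board is a reaction energy of -36.7 kcal/mol between the separate, relaxed molecules of the two sides, in electronic energy at M06-2X/6-311+G(d,p)//B3LYP-D3(BJ)/def2-SVP in the gas phase and a reaction energy of -35.4 kcal/mol between the separate, relaxed molecules of the two sides, in electronic energy at M06-2X/def2-TZVP//B3LYP-D3(BJ)/def2-SVP in the gas phase. Beside these we write a reaction energy of -37.2 kcal/mol between the separate, relaxed molecules of the two sides, in electronic energy at ωB97M-V/def2-TZVP//B3LYP-D3(BJ)/def2-SVP in the gas phase and a reaction energy of -40.6 kcal/mol between the separate, relaxed molecules of the two sides, in electronic energy at ωB97X-D/def2-SVP//B3LYP-D3(BJ)/def2-SVP in the gas phase.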